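Look at the drawn structure with me: `N/[C:4]([OH:2])=[CH:1]/[C:5](=O)O`. What sits on the reacting atoms? C4 bears an amino group and the hydroxyl oxygen O2, and it is joined by a double bond to C1. C1 bears a hydrogen and the carboxyl carbon C5, which has its own carbonyl oxygen and hydroxyl group.

Now look at the products, `O=[C:5](O)[OH:2]` and `N[C:4]#[CH:1]`. Which bonds must change? The hydroxyl group moves from one carbon to the other: C4-O2 breaks and C5-O2 forms. The carboxyl carbon leaves the chain: C5-C1 breaks. What remains of the chain is C4 and C1, drawn with a triple bond, with the amino group still on C4. How do these four atoms meet at the saddle point? C1, C4, O2 and C5 form a ring of four atoms there.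

The saddle point and the minima on both sides of it were optimised at B3LYP-D3(BJ)/def2-SVP, and every other level is a single point on those geometries. You can now put the questions. How high is the barrier at the geometry's own level? What do the other two levels give for it? By how much does each of them move the number?

An energy needs a convention. Here it is: barriers are counted from the minimum at the reactant end of the path; unless something else is named they are given in electronic energy, in the gas phase, at B3LYP-D3(BJ)/def2-SVP.

Take the barriers in turn. At the geometry's own level the calculation gives a 101.1 kcal/mol barrier in electronic energy above the minimum at the reactant end of the path at B3LYP-D3(BJ)/def2-SVP in the gas phase. Next comes a 100.8 kcal/mol barrier in electronic energy above the minimum at the reactant end of the path at B3LYP/def2-SVP//B3LYP-D3(BJ)/def2-SVP in the gas phase. The third level gives a 96.2 kcal/mol barrier in electronic energy above the minimum at the reactant end of the path at ωB97M-V/def2-TZVP//B3LYP-D3(BJ)/def2-SVP in the gas phase.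

And what of the two ends of the path? In the same order of levels, the calculation gives a 56.5 kcal/mol reaction energy in electronic energy between the minima at the two ends of the path at B3LYP-D3(BJ)/def2-SVP in the gas phase. Then comes a 55.5 kcal/mol reaction energy in electronic energy between the minima at the two ends of the path at B3LYP/def2-SVP//B3LYP-D3(BJ)/def2-SVP in the gas phase. The third value is a 51.4 kcal/mol reaction energy in electronic energy between the minima at the two ends of the path at ωB97M-V/def2-TZVP//B3LYP-D3(BJ)/def2-SVP in the gas phase.

Now the shifts of the barrier, again level by level. According to the calculation, set against B3LYP-D3(BJ)/def2-SVP, B3LYP/def2-SVP//B3LYP-D3(BJ)/def2-SVP moves the barrier, counted from the minimum at the reactant end of the path, by 0.2 kcal/mol, which counts as about the same, both in electronic energy in the gas phase. And for the remaining level, set against B3LYP-D3(BJ)/def2-SVP, ωB97M-V/def2-TZVP//B3LYP-D3(BJ)/def2-SVP lowers the barrier, counted from the minimum at the reactant end of the path, by 4.8 kcal/mol, both in electronic energy in the gas phase.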